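At the reactant end of the path, before any bond has started to change, stands a single open-chain molecule, and the step runs `CC(=O)O[C:5](/[CH:7]=[CH:6]/CCC[CH:9]=[CH2:3])=[CH2:1]>>CC(=O)O[C:5]1=[CH:7][C@H:6]2CCC[C@@H:9]2[CH2:3][CH2:1]1`. As drawn, from left to right, this step is an intramolecular Diels-Alder reaction. In the reactant, four carbons in a row, C1, C5, C7 and C6, make up a conjugated diene: C1 is a terminal methylene carbon doubly bonded to C5, C5 is singly bonded to C7, and C7 is doubly bonded to C6. A second alkene stands at the other end of the chain, where C9 is doubly bonded to the terminal methylene carbon C3. Three methylene groups link C6 to C9, so the diene and the alkene belong to one molecule. C5 carries an acetoxy group, attached through its ester oxygen, and it stands on an inner carbon of the diene, next to the diene terminus C1. C7 carries one hydrogen. C1 and C3 carry two hydrogens each. C6 and C9 each carry one hydrogen and one end of the tether, so the tether stands directly on both carbons that become bonded to each other.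

Two bonds form. C6-C9 closes between the diene terminus C6 and the inner alkene carbon C9, and C1-C3 closes between the diene terminus C1 and the terminal alkene carbon C3. Four further bonds change their order: C7-C5 rises to a double bond, while C6-C7, C5-C1 and C9-C3 each drop to a single bond. No bond of the reactant is lost outright. The product `CC(=O)O[C:5]1=[CH:7][C@H:6]2CCC[C@@H:9]2[CH2:3][CH2:1]1` is bicyclic. Its six-membered ring runs through C1, C5, C7, C6, C9 and C3, and its five-membered ring runs through C6, C9 and the three methylene groups of the tether, so the two rings share C6-C9. The acetoxy group remains on C5, which now belongs to the ring double bond C7-C5. C1 and C3 are now ring methylene groups, and C6 and C9 are the fusion carbons, each drawn as a stereocentre bearing one hydrogen. The path from this reactant to this product passes through a saddle point of trans shape.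

How far a bond has come means the share that it has made of its change in Wiberg bond order between the path's two ends; energies are electronic, at B3LYP-D3(BJ)/def2-SVP, in the gas phase, counted from the minimum at the reactant end of the path. This step's barrier is 19.8 kcal/mol and its reaction energy -35.8 kcal/mol. At the saddle point C6-C9 measures 2.22 Å (bond order 0.35) and C1-C3 measures 2.24 Å (bond order 0.38). There the two forming bonds have come 37% of their way on the mean; in its class, 166 steps computed alike, the median is 35% and eight of ten lie between 33% and 38%: this step lies at the upper edge of that span, within a point of its end. Of these steps the half with a reaction energy of -36.3 kcal/mol or under has its saddle points at a median of 34%, the other half at 37%: in this class the bonds have come less far at the saddle points of the more downhill steps; this step is of the less downhill half. Beside two other classes computed alike, from the most downhill on, each with its median reaction energy and the median of how far the bonds have come at its saddle points: this step's class, 166 steps: -36.3 kcal/mol, 35%; a 1,3-dipolar cycloaddition of a diazo compound to an alkene, 657 steps: -23.3 kcal/mol, 34%; a [2+2] cycloreversion of a beta-lactam to an alkene and an isocyanate, 34 steps: +13.8 kcal/mol, 66%. Eight of ten or more of the steps of this step's class keep within 3 points of its median; allow for as much on a next step of the class; less far the more downhill that next step is. At the more reliable ωB97M-V/def2-TZVP the median reaction energy for the 1,3-dipolar cycloaddition of a diazo compound to an alkene would be about -31 kcal/mol in place of -23.3 kcal/mol.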